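Start with the structures as drawn. The ethyl member is `CC[C@@H:2]([OH:1])[CH2:3][C:6]#[N:5]` and the methyl member is `C[C@@H:2]([OH:1])[CH2:3][C:6]#[N:5]`. In each, C2 carries the hydroxyl group, whose oxygen is O1 and whose hydrogen is H1. C2 is also joined to the methylene carbon C3, and C3 is joined to the cyano carbon C6 with its nitrogen N5. The labelled reaction of the ethyl member is `CC[C@@H:2]([OH:1])[CH2:3][C:6]#[N:5]>>CC[CH:2]=[O:1].[NH:5]=[C:6]=[CH2:3]`. N5-H1 forms, O1-H1 breaks and C2-C3 breaks, and the molecule comes apart into an aldehyde, `CCC=O` or `CC=O`, and the fragment `C=C=N`. The reacting atoms form a ring of six atoms at the transition state.

The one change is the alkyl group on C2. C2 is an atom that gives up a bond, and the group itself stands outside the ring.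

The forecaster reasoned that C2 would take on some positive character on its way to a carbonyl carbon. It reasoned that a bigger alkyl group should steady that centre by a small margin. The forecaster thought that the added carbon would be too remote to count, and it expected two barriers that amount to the same thing.

Now the energies are needed, and what follows is electronic energy at ωB97M-V/def2-TZVP on geometries from B3LYP-D3(BJ)/def2-SVP in the gas phase wherever nothing else is named, with each barrier counted from the minimum at the reactant end of the path. For the pair, the calculation finds that the barrier in electronic energy above the minimum at the reactant end of the path at ωB97M-V/def2-TZVP//B3LYP-D3(BJ)/def2-SVP in the gas phase of the ethyl member and that of the methyl member lie 0.1 kcal/mol apart, which counts as about the same. On the forecast: the blind forecast that the two barriers would come out about the same holds: the barrier in electronic energy above the minimum at the reactant end of the path at ωB97M-V/def2-TZVP//B3LYP-D3(BJ)/def2-SVP in the gas phase for the methyl member, 51.1 kcal/mol, and that for the ethyl member, 51.2 kcal/mol, are about the same.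

Next comes the transition state of each member, and here charges are IAO charges and bond orders are Wiberg bond orders in the IAO basis, at B3LYP-D3(BJ)/def2-SVP. O1-H1 and its counterpart N5-H1 carry the hydrogen across the ring. For one member, at the transition state of the ethyl member, O1-H1 and N5-H1 are about equally far along. For the other, O1-H1 and N5-H1 are about equally far along at the transition state of the methyl member. As to the place along the path, the transition state is late in both members. Across the distances and charges of the ring, the calculation finds that the two members are about the same in the N5-H1 distance, the O1-H1 distance, the C2-C3 distance, the charge on H1, the charge on O1, the charge on C2, the charge on C3 and the charge on N5, all at the transition state.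

Then comes where the step ends. The calculation gives a reaction energy for the ethyl member of 34.1 kcal/mol in electronic energy between the minima at the two ends of the path at ωB97M-V/def2-TZVP//B3LYP-D3(BJ)/def2-SVP in the gas phase. It gives a reaction energy for the methyl member of 33.5 kcal/mol in electronic energy between the minima at the two ends of the path at ωB97M-V/def2-TZVP//B3LYP-D3(BJ)/def2-SVP in the gas phase. Side by side, the reaction energy in electronic energy between the minima at the two ends of the path at ωB97M-V/def2-TZVP//B3LYP-D3(BJ)/def2-SVP in the gas phase for the methyl member, 33.5 kcal/mol, and that for the ethyl member, 34.1 kcal/mol, are about the same.

The climb can also be taken with the method that supplied the geometries. There the calculation gives a 43.7 kcal/mol barrier in electronic energy above the minimum at the reactant end of the path at B3LYP-D3(BJ)/def2-SVP in the gas phase for the ethyl member. Beside it the calculation gives a 43.3 kcal/mol barrier in electronic energy above the minimum at the reactant end of the path at B3LYP-D3(BJ)/def2-SVP in the gas phase for the methyl member.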